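How high is the barrier of the step `c1ccc([N+:4](=[CH2:7])[O-:3])cc1.COC(=O)OC[C:6]#[CH:8]>>COC(=O)OC[C:6]1=[CH:8][CH2:7][N:4](c2ccccc2)[O:3]1`, and what does its transition state look like?

The forecaster could see the structures and the bonds that change, along with the level and the medium; it could see no number of the calculation. As drawn, from left to right, this step is a 1,3-dipolar cycloaddition of a nitrone to an alkyne. Partner A is `[CH2:7]=[N+:4]([O-:3])c1ccccc1`, which bears O3, N4 and C7, and partner B is `[CH:8]#[C:6]COC(=O)OC`, which bears C6 and C8. The drawing shows N4 carrying the phenyl ring, with O3 and the methylene end C7 as its neighbours. In the other molecule, C6 carries the side chain with the carbonate, and C8 is the terminal carbon. Two bonds form, C7-C8 and O3-C6, and the product ring has five atoms: O3, N4, C7, C8 and C6. C7-N4 drops to a single bond, and the triple bond between the two alkyne carbons becomes the double bond of the ring.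

The forecaster mistook C7 for the more nucleophilic end of the dipole, which in a nitrone is the oxygen. It thought that the weakly withdrawing side chain on C6 made C8 the more electrophilic end of the triple bond. It expected C7-C8 to be the shorter of the two forming bonds at the transition state and O3-C6 to be the longer. For the height of the barrier, it expected the phenyl group on N4 to raise the barrier slightly. It also thought that an alkyne was a somewhat less reactive partner than an activated alkene. The carbonate should be too remote to add any large penalty. The forecaster expected a strongly exothermic reaction since two pi bonds were traded for two new single bonds and a ring. It concluded that the transition state should be early and that its forming bonds should be long. It guessed one value for the barrier and one length for each forming bond.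

The calculation takes over from here. Unless something else is named, an energy here is an electronic energy at ωB97M-V/def2-TZVP on geometries from B3LYP-D3(BJ)/def2-SVP in the gas phase and a barrier is counted from the separated molecules. The path has a single stage. How high is the climb? Level after level on the same structures (the saddle point and the minima on both sides, from B3LYP-D3(BJ)/def2-SVP), the barrier in electronic energy above the separated molecules in the gas phase reads 7.7 kcal/mol at M06-2X/def2-TZVP, 8.5 kcal/mol at ωB97X-D/def2-TZVP and 6.4 kcal/mol at ωB97M-V/def2-TZVP. The blind forecast of 17.0 kcal/mol for the barrier in electronic energy above the separated molecules at ωB97M-V/def2-TZVP//B3LYP-D3(BJ)/def2-SVP in the gas phase proved 10.6 kcal/mol too high. The overall step comes with a -58.3 kcal/mol reaction energy at ωB97M-V/def2-TZVP//B3LYP-D3(BJ)/def2-SVP in the gas phase, in electronic energy, between the separate, relaxed molecules of the two sides.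

What does it cost to bring the two molecules into the geometry of the top? The electronic distortion energy of partner B at B3LYP-D3(BJ)/def2-SVP in the gas phase, 8.8 kcal/mol, is smaller than that of partner A, 10.2 kcal/mol. Against this cost stands an electronic interaction energy of -18.0 kcal/mol between the two distorted partners at the transition state at B3LYP-D3(BJ)/def2-SVP in the gas phase. On the frontier orbitals, the gap from the HOMO of partner B to the LUMO of partner A at B3LYP-D3(BJ)/def2-SVP, 6.1 eV, is smaller than the gap from the HOMO of partner A to the LUMO of partner B at B3LYP-D3(BJ)/def2-SVP, 6.4 eV.

How long are the forming bonds? The carbon-carbon bond finishes with a C7-C8 distance of 1.51 Å at the product end of the path, and the optimised structure at the top has a C7-C8 distance of 2.19 Å at the transition state. The forecast of 2.20 Å for C7-C8 proved 0.01 Å too long, which counts as a hit. For the carbon-oxygen bond, the path closes with an O3-C6 distance of 1.37 Å at the product end of the path, and the same optimised structure shows an O3-C6 distance of 2.17 Å at the transition state. The forecast of 2.35 Å for O3-C6 proved 0.18 Å too long.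

How far have the bonds come? By bond order is meant the Wiberg bond order in the IAO basis, at B3LYP-D3(BJ)/def2-SVP. The bond order of O3-C6 at the transition state, 0.27, is smaller than that of C7-C8, 0.35. Among the bonds of the reactants, the structure has C7-N4 with a bond order of 1.38 at the transition state, C8-C6 with a bond order of 2.51 and N4-O3 with a bond order of 1.23. C7-C8 has covered 34% of the way to its product bond order, and O3-C6 has covered 26% of the way to its product bond order. On average the two forming bonds stand at 30% of their change in bond order, with a synchronicity of 0.86 at the transition state. The blind forecast that the transition state would be early holds: this is an early transition state.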